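In `F[B:5](F)[CH2:6]/[CH:3]=[CH:4]/c1ccoc1>>F[B:5](F)[C@H:4](c1ccoc1)[CH:3]=[CH2:6]` the bond B5-C6 has to break and the bond B5-C4 has to form. Boron keeps its two fluorines and moves across the allyl unit to C4, the carbon that carries the furan ring. C6-C3 rises to a double bond. C3-C4 drops to a single bond. As drawn, from left to right, this step is a 1,3-borotropic shift of an allylboron compound.

How high is the saddle point between these two structures, and what does "the barrier" mean for it? One saddle point can carry several correct numbers, and each of them needs its kind of energy, its zero, its level and its medium. Unless something else is named, an energy here is an electronic energy at ωB97M-V/def2-TZVP on geometries from B3LYP-D3(BJ)/def2-SVP in the gas phase and a barrier is counted from the reactant at its lowest located minimum. On that footing the calculation arrives at a barrier of 32.9 kcal/mol above the reactant at its lowest located minimum, in electronic energy at ωB97M-V/def2-TZVP//B3LYP-D3(BJ)/def2-SVP in the gas phase.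

What becomes of that number when the bare electronic energy gives way to other kinds of energy? Zero-point energy comes in next, with a barrier of 32.3 kcal/mol above the reactant at its lowest located minimum, in electronic energy with zero-point energy at ωB97M-V/def2-TZVP//B3LYP-D3(BJ)/def2-SVP in the gas phase. Enthalpy brings a barrier of 31.6 kcal/mol above the reactant at its lowest located minimum, in enthalpy at ωB97M-V/def2-TZVP//B3LYP-D3(BJ)/def2-SVP in the gas phase. The harmonic free energy comes to a barrier of 34.4 kcal/mol above the reactant at its lowest located minimum, in free energy (harmonic, 1 atm) at ωB97M-V/def2-TZVP//B3LYP-D3(BJ)/def2-SVP in the gas phase. A change of standard state gives a barrier of 34.4 kcal/mol above the reactant at its lowest located minimum, in free energy (harmonic, 1 M) at ωB97M-V/def2-TZVP//B3LYP-D3(BJ)/def2-SVP in the gas phase.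

How are the soft vibrations handled in a free energy? The treatment of low modes after Grimme gives each vibration an entropy between that of a harmonic oscillator and that of a free rotor, closer to the rotor the softer the vibration, while zero-point energy and enthalpy stay harmonic. This treatment yields a barrier of 33.5 kcal/mol above the reactant at its lowest located minimum, in free energy (low modes after Grimme, 1 atm) at ωB97M-V/def2-TZVP//B3LYP-D3(BJ)/def2-SVP in the gas phase. With the other standard state, the calculation arrives at a barrier of 33.5 kcal/mol above the reactant at its lowest located minimum, in free energy (low modes after Grimme, 1 M) at ωB97M-V/def2-TZVP//B3LYP-D3(BJ)/def2-SVP in the gas phase.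

What happens when the structures stay and the electronic method changes? One set of structures, the saddle point and the minima on both sides as optimised at B3LYP-D3(BJ)/def2-SVP, gives a barrier in electronic energy above the reactant at its lowest located minimum in the gas phase of 33.6 kcal/mol at B3LYP-D3(BJ)/def2-SVP, 36.6 kcal/mol at B3LYP-D3(BJ)/def2-TZVP, 30.4 kcal/mol at M06-2X/6-311+G(d,p), 31.5 kcal/mol at M06-2X/def2-TZVP and 32.9 kcal/mol at ωB97M-V/def2-TZVP. Each of these can be set against the level that made the geometries. Within one functional, from B3LYP-D3(BJ)/def2-SVP to B3LYP-D3(BJ)/def2-TZVP//B3LYP-D3(BJ)/def2-SVP the barrier, counted from the reactant at its lowest located minimum, rises by 3.0 kcal/mol; both barriers are in electronic energy in the gas phase. Across functionals, from B3LYP-D3(BJ)/def2-SVP to M06-2X/6-311+G(d,p)//B3LYP-D3(BJ)/def2-SVP the barrier, counted from the reactant at its lowest located minimum, falls by 3.2 kcal/mol; both barriers are in electronic energy in the gas phase, and from B3LYP-D3(BJ)/def2-SVP to M06-2X/def2-TZVP//B3LYP-D3(BJ)/def2-SVP the barrier, counted from the reactant at its lowest located minimum, falls by 2.1 kcal/mol; both barriers are in electronic energy in the gas phase.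

What does a continuum around the molecule do to the saddle point? Two solvents come in, each with two models. For one solvent, going from the gas phase to a conductor-like polarizable continuum model of acetonitrile at B3LYP-D3(BJ)/def2-SVP, in electronic energy, lowers the barrier, counted from the reactant at its lowest located minimum, by 1.8 kcal/mol. Its second model tells the same kind of story in its own number: going from the gas phase to the SMD (solvation model based on density) continuum model of acetonitrile at B3LYP-D3(BJ)/def2-SVP, in electronic energy, lowers the barrier, counted from the reactant at its lowest located minimum, by 1.5 kcal/mol. For the other solvent, going from the gas phase to a conductor-like polarizable continuum model of toluene at B3LYP-D3(BJ)/def2-SVP, in electronic energy, moves the barrier, counted from the reactant at its lowest located minimum, by 1.0 kcal/mol: the two values count as about the same. Its second model comes next: going from the gas phase to the SMD (solvation model based on density) continuum model of toluene at B3LYP-D3(BJ)/def2-SVP, in electronic energy, moves the barrier, counted from the reactant at its lowest located minimum, by 0.6 kcal/mol: the two values count as about the same.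

Where does the step lead? The path ends at `[CH2:6]=[CH:3][C@H:4]([B:5](F)F)c1ccoc1`, with boron bonded to C4 and a vinyl group on that carbon. The step has a 7.1 kcal/mol reaction energy between the minima at the two ends of the path, in electronic energy at B3LYP-D3(BJ)/def2-SVP in the gas phase. It also has a 5.6 kcal/mol reaction energy between the minima at the two ends of the path, in electronic energy at ωB97M-V/def2-TZVP//B3LYP-D3(BJ)/def2-SVP in the gas phase.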